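`C[C:2]#[CH:4].Fc1c(F)c(F)c([S:3][OH:5])c(F)c1F>>C/[CH:2]=[CH:4]/[S@:3](c1c(F)c(F)c(F)c(F)c1F)=[O:5]`

`C[C:2]#[CH:4].C1CC1[S:3][OH:5]>>C/[CH:2]=[CH:4]/[S@:3](C1CC1)=[O:5]`

As drawn, from left to right, either reaction is a syn addition of a sulfenic acid to an alkyne over five centres, giving the vinyl sulfoxide.

The pentafluorophenyl member and the cyclopropyl member share the alkyne and the reacting unit of the sulfenic acid. The alkyne is a terminal one: C2 bears a methyl group, C4 bears a hydrogen, and C2-C4 is the triple bond. In the acid, S3 carries a hydroxyl group made up of O5 and H5. The bond changes are the same in the pentafluorophenyl member and the cyclopropyl member. Two bonds form and one breaks: C4-S3 forms between the terminal alkyne carbon and sulfur, C2-H5 forms on the carbon that bears the methyl group, and O5-H5 breaks.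

The one group that is changed stands on S3, an atom that gains a bond. In the pentafluorophenyl member it is a six-membered benzene ring with five fluorine atoms, bound to sulfur through its one remaining ring carbon. In the cyclopropyl member it is a three-membered carbon ring, bound to sulfur through one ring carbon.

Each product is a vinyl sulfoxide. C2-C4 is drawn there as a double bond, with the methyl group and the former H5 on C2, and with a hydrogen and S3 on C4. The methyl group and S3 are drawn trans across that double bond. Sulfur carries O5 through a sulfur-oxygen double bond, and it keeps the group that tells the two members apart.

The energies in both media rest on the geometries optimised in the gas phase; a gap is called only where it is larger than 1.0 kcal/mol; all barriers here are electronic energies from one level, B3LYP-D3(BJ)/def2-SVP; the two barriers have the same kind of zero: the separated molecules. For the pentafluorophenyl member the barrier in the gas phase is 14.4 kcal/mol, for the cyclopropyl member it is 11.8 kcal/mol; between the two lies a gap of 2.6 kcal/mol, the cyclopropyl member being the lower. In a conductor-like polarizable continuum model of toluene the barrier is 16.0 kcal/mol for the pentafluorophenyl member and 13.9 kcal/mol for the cyclopropyl member, a gap of 2.1 kcal/mol with the cyclopropyl member as the lower. With the change of medium the pentafluorophenyl member's barrier moves by +1.6 kcal/mol and the cyclopropyl member's by +2.1 kcal/mol; the cyclopropyl member's barrier less the pentafluorophenyl member's makes a gap of -2.6 kcal/mol before the change and of -2.1 kcal/mol after, a move of 0.5 kcal/mol. Taking the counted pairs of the class together, 274 pairs of 197 reactions, the same change of medium moves a barrier by 1.8 kcal/mol in the median and a pair's gap by 0.2 kcal/mol, sizes without sign; eight of ten gaps move by 0.4 kcal/mol or less; of the 119 pairs with a called gap in the gas phase the order is the same in the conductor-like model of toluene for 111, the other way round for none and too close to call for 8; the class's count takes in this pair too. If a further pair of this class is in question, the estimate of the gap in the conductor-like model of toluene is the gap in the gas phase, to within 0.4 kcal/mol in eight cases of ten; a barrier by itself moves by 1.8 kcal/mol in the median, at least twice as far as a gap (0.2 kcal/mol); none of these numbers says how accurate the continuum model is. Here the gap moves by 0.5 kcal/mol, which is beyond the allowance of 0.4 kcal/mol; the order of the two holds, with the cyclopropyl member the lower in the gas phase as in the conductor-like model of toluene.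

How often such an estimate holds was counted on some computed cases of the class; for further cases it may hold less often.

The gas-phase barriers are better taken from ωB97M-V/def2-TZVP, which on the same geometries gives 20.3 kcal/mol for the pentafluorophenyl member and 19.0 kcal/mol for the cyclopropyl member. In toluene, by the same solvent shifts as above, they become 21.9 kcal/mol for the pentafluorophenyl member and 21.1 kcal/mol for the cyclopropyl member, so there the two barriers are too close to rank.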